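`CC(=O)O/[CH:2]=[CH:9]/[CH:5]=[CH2:7].O=C[C:4](Br)=[CH2:3]`

One molecule is a chain of four carbons, C2, C9, C5 and C7, with double bonds at C2-C9 and C5-C7. An acetoxy group sits on C2, and C7 is a methylene end. The other molecule has a double bond at C4-C3: C4 carries a bromine atom and a formyl group, and C3 is a methylene end.

The step as drawn is `CC(=O)O/[CH:2]=[CH:9]/[CH:5]=[CH2:7].O=C[C:4](Br)=[CH2:3]>>CC(=O)O[C@H:2]1[CH:9]=[CH:5][CH2:7][C@:4](Br)(C=O)[CH2:3]1`.

As drawn, from left to right, this step is a Diels-Alder reaction.

Two bonds form, C7-C4 and C2-C3, so a six-membered ring closes, with the acetoxy group on C2 and both bromine and formyl on C4. C2-C9, C5-C7 and C4-C3 each drop to a single bond, and C5-C9 rises to a double bond.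

At the saddle point the reacting atoms form a ring of six atoms; this saddle point is exo, with formyl as the reference group, and s-cis. It and the minima on both sides were optimised at B3LYP-D3(BJ)/def2-SVP in gas phase. The levels B3LYP/def2-SVP and B3LYP-D3(BJ)/def2-TZVP are single points on those geometries.

What does the dispersion term do to the barrier of this step? Unless something else is named, an energy here is an electronic energy at B3LYP-D3(BJ)/def2-SVP in the gas phase, and a barrier is counted from the separated molecules. In the calculation, at B3LYP-D3(BJ)/def2-SVP, in electronic energy, the D3(BJ) dispersion term lowers the barrier, counted from the separated molecules, by 11.2 kcal/mol.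

And what does the change of basis set do to the barrier of this same saddle point? As computed, in electronic energy in the gas phase, the change from B3LYP-D3(BJ)/def2-SVP to B3LYP-D3(BJ)/def2-TZVP//B3LYP-D3(BJ)/def2-SVP raises the barrier, counted from the separated molecules, by 4.2 kcal/mol.

How high, then, is the barrier of this step at each of the three levels? Keeping the structures of the saddle point and of the minima on both sides as B3LYP-D3(BJ)/def2-SVP gave them, the barrier in electronic energy above the separated molecules in the gas phase is 9.7 kcal/mol at B3LYP-D3(BJ)/def2-SVP, 20.9 kcal/mol at B3LYP/def2-SVP and 13.9 kcal/mol at B3LYP-D3(BJ)/def2-TZVP.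

What remains is the energy between the two sides of the step, from the two reactants to the ring. The step carries a reaction energy of -46.2 kcal/mol in electronic energy between the separate, relaxed molecules of the two sides at B3LYP-D3(BJ)/def2-SVP in the gas phase. Beside it stands a reaction energy of -36.1 kcal/mol in electronic energy between the separate, relaxed molecules of the two sides at B3LYP/def2-SVP//B3LYP-D3(BJ)/def2-SVP in the gas phase. The third value for the same step is a reaction energy of -39.1 kcal/mol in electronic energy between the separate, relaxed molecules of the two sides at B3LYP-D3(BJ)/def2-TZVP//B3LYP-D3(BJ)/def2-SVP in the gas phase. Outside that comparison, ωB97M-V/def2-TZVP, which benchmarks usually find more accurate, gives this step a barrier of 16.5 kcal/mol and a reaction energy of -48.5 kcal/mol on the same geometries.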